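`C[Si](C)(C)C[C:9](=[CH2:3])[N-:7][N+:5]#[C:6]C`

As drawn, a trimethylsilylmethyl group stands on C9 and a methyl group on C6: `C[Si](C)(C)C[C:9](=[CH2:3])[N-:7][N+:5]#[C:6]C>>C[Si](C)(C)C[C:9]1=[N:7][N:5]=[C:6](C)[CH2:3]1`. As drawn, from left to right, this step is a 1,5-electrocyclisation of an N-vinyl nitrile imine. C9 carries three groups: the methylene link of the trimethylsilylmethyl group, the terminal carbon C3 through a double bond, and N7 through a single bond. C3 bears two hydrogens and has C9 as its one other neighbour. The silicon atom stands on that methylene link, two bonds from C9, and bears three methyl groups. N7 carries a formal negative charge and has two neighbours, C9 and N5. N5 carries a formal positive charge and is joined to C6 by a triple bond. C6 bears the methyl group and has N5 as its other neighbour. The reacting atoms lie along one open chain, C3, C9, N7, N5, C6, with C3 and C6 at its ends. C6-C3 forms between these two ends, and a five-membered ring closes. C9-C3 drops to a single bond and N7-C9 rises to a double bond. The triple bond C6-N5 appears as a double bond in the product `C[C:6]1=[N:5][N:7]=[C:9](C[Si](C)(C)C)[CH2:3]1`, while N7-N5 is drawn as a single bond on both sides. Both formal charges are gone from this neutral ring. C3 is now a ring methylene carbon between C9 and C6, and the methyl group on C6 and the trimethylsilylmethyl group on C9 are carried into the ring as substituents. Gas phase, electronic energies, barriers from the reactant at its lowest located minimum; the geometries come from B3LYP-D3(BJ)/def2-SVP. This step's barrier is 18.5 kcal/mol at B3LYP/def2-SVP and 16.6 kcal/mol at B3LYP-D3(BJ)/def2-SVP: it moves by -1.9 kcal/mol. Eight of ten of the 52 steps of its class computed alike show a move between -2.0 kcal/mol and -1.2 kcal/mol, with a median of -1.8 kcal/mol: this step lies inside that span. Add the class's median to a barrier at B3LYP/def2-SVP: in eight of ten or more of these steps the sum lay within 0.6 kcal/mol of the barrier at B3LYP-D3(BJ)/def2-SVP; on a next step of the class allow for as much. On this step itself 18.5 kcal/mol with the median added gives 16.7 kcal/mol, 0.1 kcal/mol from the 16.6 kcal/mol at B3LYP-D3(BJ)/def2-SVP: within that allowance; with nothing added the two barriers lie 1.9 kcal/mol apart; this step is one of the 52 steps counted.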